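Which bonds change, and between which labelled atoms, in the step `O=C[C@]1(c2ccccc2)C[C@@H:1]2[C:4](=O)[O:2][C@H:5]1[CH:6]=[CH:8]2>>O=[C:4]=[O:2].O=C[C@]1(c2ccccc2)C[CH:1]=[CH:8][CH:6]=[CH:5]1`?

As drawn, from left to right, this step is a retro-Diels-Alder loss of carbon dioxide from the bicyclic adduct of a 2-pyrone and an alkene.

Two bonds have to break, C1-C4 and C5-O2, and no bond forms between atoms not yet bonded to each other. C1-C4 is a carbon-carbon single bond to the carbonyl carbon of the lactone. C5-O2 is the carbon-oxygen single bond on the alkyl side of the same lactone. Three further bonds between labelled atoms rise in order: C1-C8 rises to a double bond, C6-C5 rises to a double bond, and O2-C4 rises to a double bond. C8-C6, the one double bond between carbons in the reactant, drops to a single bond.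

The reactant is a bicyclic lactone with C1 and C5 as its bridgeheads, each bearing one hydrogen. Three bridges of two atoms each join them: C4 and O2, with C4 also carrying the carbonyl oxygen; C8 and C6, each bearing one hydrogen; and a methylene carbon on the side of C1 with a quaternary carbon on the side of C5. Any two bridges with the bridgeheads make a six-membered ring, three such rings in all. The quaternary carbon carries a phenyl group and a formyl group, and no bond within either group changes. C1, C5 and the quaternary carbon are stereocentres as drawn.

The products are carbon dioxide, made of C4, O2 and the carbonyl oxygen, and a cyclohexadiene, whose new feature is a pair of neighbouring double bonds in the one remaining six-membered ring. Of the three stereocentres, the quaternary carbon alone remains one.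

B3LYP-D3(BJ)/def2-SVP for energies, geometries and harmonic frequencies alike, an ideal gas at 298.15 K and 1 atm; in this class one molecule passes through the saddle point, and barriers count from the reactant at its lowest located minimum. From electronic to Gibbs free energy a barrier adds three changes: zero-point energy, thermal enthalpy, and entropy times minus the temperature. In electronic energy 31.8 kcal/mol, in free energy 28.9 kcal/mol: this reaction's correction comes to -2.9 kcal/mol. One molecule keeps its translation and nearly all its rotation: the entropy term alone comes to -0.7 kcal/mol. Over 59 counted reactions of the class: a median of -3.1 kcal/mol, -3.6 kcal/mol to -2.7 kcal/mol for four in five; here it lies inside that range. A margin of 0.5 kcal/mol around the electronic barrier less 3.1 kcal/mol took in at least four in five of these reactions: keep it for a further reaction. For this reaction the median correction gives 28.7 kcal/mol, the computed barrier 28.9 kcal/mol: a gap of 0.2 kcal/mol, inside the margin. This step's electronic barrier is better taken from ωB97M-V/def2-TZVP, which on the same geometries gives 39.1 kcal/mol.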